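In `CCO[C:8](C)=[CH2:3]` the two ends of the double bond are unlike: C8 carries a methyl group and an ethoxy group, and C3 is a methylene end. The partner `[N-:5]=[N+:6]=[O:4]` is a chain of three atoms with N6 in the middle, N5 at one terminus and O4 at the other. Either terminus can meet either carbon.

What must be settled, then, is which atom goes to which carbon. The substituted carbon at nitrogen path joins N5 to C8 and O4 to C3: `[N-:5]=[N+:6]=[O:4].CCO[C:8](C)=[CH2:3]>>CCO[C@@:8]1(C)[N:5]=[N:6][O:4][CH2:3]1`. The substituted carbon at oxygen path joins O4 to C8 and N5 to C3: `[N-:5]=[N+:6]=[O:4].CCO[C:8](C)=[CH2:3]>>CCO[C@:8]1(C)[O:4][N:6]=[N:5][CH2:3]1`. Two bonds form on each path. On both, C3-C8 drops to a single bond and O4-N6 drops to a single bond.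

What could be guessed from the drawing alone? One would expect the ethoxy group on C8 to push electron density onto C3. The forecaster reasoned that C3 would then be the nucleophilic end of the alkene. It argued that the empty orbital of the dipole should lie mainly on N5. The forecaster expected that C3 would pair with N5 and that O4 would close onto C8. It also thought that the other pairing would be a mismatch of polarity at both ends. The forecaster expected that the substituted carbon at oxygen path would have the lower barrier. The forecaster judged that the gap between the two barriers would be clear.

Energies are given in electronic energy at ωB97M-V/def2-TZVP//B3LYP-D3(BJ)/def2-SVP in the gas phase and a barrier is counted from the separated molecules, unless something else is named. The blind forecast that the substituted carbon at oxygen path would have the lower barrier holds: the barrier in electronic energy above the separated molecules at ωB97M-V/def2-TZVP//B3LYP-D3(BJ)/def2-SVP in the gas phase on the substituted carbon at oxygen path, 29.6 kcal/mol, is lower than that on the substituted carbon at nitrogen path, 34.4 kcal/mol. As for the size of the gap, the blind forecast of 5.0 kcal/mol for the gap by which the substituted carbon at oxygen path would lie below the other, both barriers taken in electronic energy above the separated molecules at ωB97M-V/def2-TZVP//B3LYP-D3(BJ)/def2-SVP in the gas phase, came out 0.2 kcal/mol too large, which counts as a hit.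

Two barriers leave open how the saddle points are built. How far has each one come? On both paths the reacting atoms form a ring of five atoms at the transition state. By bond order is meant the Wiberg bond order in the IAO basis, by charge the IAO charge, at B3LYP-D3(BJ)/def2-SVP. On average the two forming bonds stand at 36% of their change in bond order at the transition state of the substituted carbon at oxygen path, and the transition state of the substituted carbon at oxygen path is early. For the other path, on average the two forming bonds stand at 42% of their change in bond order at the transition state of the substituted carbon at nitrogen path, and the transition state of the substituted carbon at nitrogen path is central.

Are the two forming bonds equally advanced on each path? The synchronicity at the transition state of the substituted carbon at nitrogen path, 0.98, is larger than that at the transition state of the substituted carbon at oxygen path, 0.67. At the transition state of the substituted carbon at oxygen path, O4-C8 is less advanced than N5-C3.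

What then stands between the two paths in energy? The substituted carbon at oxygen path is favoured over the substituted carbon at nitrogen path, of the paths computed. In the calculation, the barrier in electronic energy above the separated molecules at ωB97M-V/def2-TZVP//B3LYP-D3(BJ)/def2-SVP in the gas phase of the substituted carbon at nitrogen path lies 4.8 kcal/mol above that of the substituted carbon at oxygen path.

And the product rings, `CCO[C@]1(C)CON=N1` and `CCO[C@@]1(C)CN=NO1`? The reaction energy in electronic energy between the separate, relaxed molecules of the two sides at ωB97M-V/def2-TZVP//B3LYP-D3(BJ)/def2-SVP in the gas phase on the substituted carbon at nitrogen path, -8.8 kcal/mol, is higher than that on the substituted carbon at oxygen path, -13.8 kcal/mol. The geometry method has its own pair of barriers, and there the barrier in electronic energy above the separated molecules at B3LYP-D3(BJ)/def2-SVP in the gas phase on the substituted carbon at nitrogen path, 29.0 kcal/mol, is higher than that on the substituted carbon at oxygen path, 23.2 kcal/mol.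

One more question remains: what differs in charge at the two saddle points? The charge on O4 at the transition state of the substituted carbon at nitrogen path, -0.29 e, is more positive than that at the transition state of the substituted carbon at oxygen path, -0.36 e. At N5, the charge on N5 at the transition state of the substituted carbon at oxygen path, -0.19 e, and that at the transition state of the substituted carbon at nitrogen path, -0.20 e, are about the same.

Does the charge on O4 at the transition state go along with the barrier here?

In this pair the lower barrier in electronic energy above the separated molecules at ωB97M-V/def2-TZVP//B3LYP-D3(BJ)/def2-SVP in the gas phase goes with the more negative charge on O4 at the transition state.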